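Which bonds have to be made and broken in `COC(=O)[C@@H]1C[C@@H:8]2[N:1]=[N:9][C@H:2]1[CH:7]=[N:4]2>>COC(=O)[C@@H]1C[CH:8]=[N:4][CH:7]=[CH:2]1.[N:9]#[N:1]`? As drawn, from left to right, this step is a retro-Diels-Alder loss of dinitrogen from the bicyclic adduct of an azine and an alkene. Two bonds have to break, C2-N9 and N1-C8, and you will find no new bond between atoms that stand apart in the reactant. What does that reactant look like? It is a bicycle with two bridgehead carbons, C2 and C8, each bearing one hydrogen and joined by three bridges of two atoms each. One bridge is the pair of nitrogens, N9 and N1, joined by a double bond. The second runs from C2 through C7 to N4 and on to C8, with a double bond drawn between C7 and N4. The third holds two saturated carbons: a methylene on C8 and, on C2, a ring carbon carrying the methyl ester group. And what is new on the right? N9-N1 rises to the triple bond of dinitrogen. In the six-membered ring of `COC(=O)[C@H]1[CH:2]=[CH:7][N:4]=[CH:8]C1`, C2-C7 rises to a double bond, with one hydrogen on each of those carbons. C8-N4 rises to a double bond, and N4-C7 drops to a single bond. Geometries from B3LYP-D3(BJ)/def2-SVP; on them electronic energies in the gas phase, barriers from the reactant at its lowest located minimum. From B3LYP/def2-SVP to B3LYP-D3(BJ)/def2-SVP this step's barrier goes from 7.3 kcal/mol to 7.4 kcal/mol: by +0.1 kcal/mol. That move has a median of +0.3 kcal/mol in its class (376 steps computed alike) and runs from +0.1 kcal/mol to +0.6 kcal/mol in eight of ten: this step lies at the lower edge of that span. The class's median move is small, +0.3 kcal/mol, so it is the allowance that counts; take the barrier at B3LYP/def2-SVP of a next step computed alike and add the median of its class; the barrier at B3LYP-D3(BJ)/def2-SVP should lie within 0.3 kcal/mol of that: of the steps counted, eight of ten or more bear that out. This step's own two misses: 0.1 kcal/mol with nothing added, 0.2 kcal/mol with the median added (7.6 kcal/mol against 7.4 kcal/mol); the second is within the allowance; for this one step adding the median widens the miss. The 376 steps counted include this step.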